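A: Begin with what the forecaster could see. It had the drawn structures, the list of bonds that change, the method and the medium. It had no number at all. The reactant is `CC(=O)C(C)(C)OO`, and the products are `CC(C)=[O+][O-]` and `CC=O`.

B: And what do the drawings alone require?

A: The labelled form is `C[C:1](=O)[C:8](C)(C)[O:6][OH:5]`. H5 sits on O5, the outer oxygen of the hydroperoxy group. O5 is bonded to O6, O6 to C8, and C8 to the carbonyl carbon C1. C8 also bears two methyl groups. In the step O5-H5 breaks, C8-C1 breaks, and C1-H5 forms.

B: How did the forecaster reason from there?

A: The forecaster pictured the hydrogen shift and the cleavage of the carbon-carbon bond as coupled in a cyclic arrangement. The forecaster argued that a carbonyl carbon should be a reluctant place to deliver a hydrogen. It reasoned that the hydrogen would have to arrive with hydride-like character, which is probably mistaken, since the hydrogen of a hydroperoxy group is protic rather than hydridic. From these points it expected a costly climb.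

B: What about the position of the saddle point?

A: The forecaster judged that the products would lie above the reactant. It inferred that the transition state should look like the products. C8-C1 was expected to be stretched beyond a normal single bond, and C1-H5 was expected to be already fairly short.

B: Then take the geometry, starting with the new bond to hydrogen.

A: The optimised saddle point has C1-H5 at 1.33 Å at the transition state, against C1-H5 at 1.12 Å at the product end of the path. The blind forecast of 1.30 Å for C1-H5 at the transition state is 0.03 Å shorter than the calculated value and counts as a hit.

B: The hydrogen leaves O5. Where does that bond stand?

A: It starts with O5-H5 at 0.98 Å at the reactant end of the path, and the saddle point shows O5-H5 at 1.30 Å at the transition state.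

B: Now the carbon-carbon bond.

A: The minimum has C8-C1 at 1.54 Å at the reactant end of the path, and the saddle point has C8-C1 at 2.32 Å at the transition state. For this distance, the forecast of 2.05 Å for C8-C1 is 0.27 Å shorter than the calculated value.

B: Lengths are one gauge. How far have the bonds come in bond order?

A: A definition is needed here: by bond order is meant the Wiberg bond order in the IAO basis, by charge the IAO charge, at B3LYP-D3(BJ)/def2-SVP. By that gauge, C1-H5 stands at 57% of its change in bond order at the transition state, and O5-H5 stands at 54% of its change in bond order. For the third bond, C8-C1 stands at 72% of its change in bond order.

B: And over all three?

A: In the calculation, the three forming and breaking bonds have made 61% of their change in bond order on average. On the place of the saddle point along the path: the blind forecast that the transition state would be late holds: the saddle point is late.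

B: What moves in the imaginary mode?

A: The saddle point carries a single imaginary frequency of 1256i cm-1. Within it, O5-H5 makes up 50% of the stretching of the three forming and breaking bonds in the imaginary mode, and C8-C1 makes up 1% of the stretching of the three forming and breaking bonds in the imaginary mode.

B: That leaves the energies. What is the convention?

A: Here barriers are counted from the minimum at the reactant end of the path; unless something else is named they are given in electronic energy, in the gas phase, at ωB97M-V/def2-TZVP//B3LYP-D3(BJ)/def2-SVP. The step ends with a reaction energy of 39.3 kcal/mol in electronic energy between the minima at the two ends of the path at ωB97M-V/def2-TZVP//B3LYP-D3(BJ)/def2-SVP in the gas phase.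

B: How high is the barrier at the other two methods?

A: The geometry method itself yields a barrier of 62.8 kcal/mol in electronic energy above the minimum at the reactant end of the path at B3LYP-D3(BJ)/def2-SVP in the gas phase. A second functional returns a barrier of 71.8 kcal/mol in electronic energy above the minimum at the reactant end of the path at M06-2X/def2-TZVP//B3LYP-D3(BJ)/def2-SVP in the gas phase.

B: And the one that was asked for?

A: The climb comes out as a barrier of 70.0 kcal/mol in electronic energy above the minimum at the reactant end of the path at ωB97M-V/def2-TZVP//B3LYP-D3(BJ)/def2-SVP in the gas phase. The blind forecast of 38.0 kcal/mol for the barrier in electronic energy above the minimum at the reactant end of the path at ωB97M-V/def2-TZVP//B3LYP-D3(BJ)/def2-SVP in the gas phase lies 32.0 kcal/mol under the calculated value.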